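`C[C@H:3]1[N:9]=[N:6][CH2:2][CH:5]=[C:8]1F>>C/[CH:3]=[C:8](/F)[CH:5]=[CH2:2].[N:9]#[N:6]`

`C[Si](C)(C)C[C:8]1=[CH:5][CH2:2][N:6]=[N:9][C@H:3]1C>>C[Si](C)(C)C/[C:8](=[CH:3]/C)[CH:5]=[CH2:2].[N:9]#[N:6]`

The two reactions drawn here belong to one class: read from left to right, each is a retro-Diels-Alder loss of dinitrogen from a 3,6-dihydropyridazine to a diene.

The ring is the same in both reactions: in the fluoro member and in the (trimethylsilyl)methyl member alike, six atoms run C3, N9, N6, C2, C5, C8 and back to C3. N9 and N6 are joined by a double bond, and C5 and C8 by a second one. C3 is a stereocentre bearing a methyl group and one hydrogen, C2 is a methylene carbon, and C5 carries one hydrogen. Two bonds break, C3-N9 and C2-N6, and the ring opens at both carbon-nitrogen links. No new bond forms between atoms that were unbonded; the other changes lie in bonds already present. N6-N9 becomes the triple bond of dinitrogen. C3-C8 rises to a double bond, C5-C2 rises to a double bond, and C8-C5 drops to a single bond. The one group that is changed sits on C8: a fluorine atom in the fluoro member, and in the (trimethylsilyl)methyl member a group in which a methylene carbon links the silicon to C8. C8 has no bond to nitrogen; it is bonded to C5 and to C3, an atom of the broken C3-N9 bond. The products are dinitrogen and an open-chain diene with the carbon sequence C2, C5, C8, C3, the methyl group on C3 and the changed group on C8.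

Both levels use one set of geometries, optimised at B3LYP-D3(BJ)/def2-SVP; gaps of 1.0 kcal/mol or less are left uncalled; the barriers are given in electronic energy, in the gas phase; the zero of both barriers is the reactant at its lowest located minimum.

At B3LYP-D3(BJ)/def2-SVP the barrier is 12.2 kcal/mol for the fluoro member and 13.0 kcal/mol for the (trimethylsilyl)methyl member: the two lie 0.8 kcal/mol apart, too close to call.

At ωB97M-V/def2-TZVP one finds a barrier of 15.9 kcal/mol for the fluoro member and of 17.2 kcal/mol for the (trimethylsilyl)methyl member: the two lie 1.3 kcal/mol apart, and the fluoro member has the lower barrier.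

The fluoro member's barrier moves by +3.7 kcal/mol from B3LYP-D3(BJ)/def2-SVP to ωB97M-V/def2-TZVP, the (trimethylsilyl)methyl member's by +4.2 kcal/mol: the gap (the (trimethylsilyl)methyl member's barrier less the fluoro member's) goes from +0.8 kcal/mol to +1.3 kcal/mol and so moves by 0.5 kcal/mol.

Across 315 counted pairs of 253 reactions in this class, the sizes of the moves have these medians: 3.4 kcal/mol for a barrier, 0.4 kcal/mol for a gap; for eight of ten gaps the move is 0.8 kcal/mol or less; of the 144 pairs whose gap is called at B3LYP-D3(BJ)/def2-SVP, the order at ωB97M-V/def2-TZVP is the same in 120, the reverse in none and too close to call in 24; the count takes in this pair too.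

As for a further pair of this class, what the gap is at B3LYP-D3(BJ)/def2-SVP serves as the estimate at ωB97M-V/def2-TZVP, and eight of ten stay within 0.8 kcal/mol of that; a barrier by itself moves by 3.4 kcal/mol in the median, at least twice as far as a gap (0.4 kcal/mol); these numbers leave aside how near either level comes to the truth.

Worked on this pair: a move of 0.5 kcal/mol, within the allowance of 0.8 kcal/mol; at B3LYP-D3(BJ)/def2-SVP the two are too close to call; at ωB97M-V/def2-TZVP the fluoro member has the lower barrier.

How often such an estimate holds was counted on some computed cases of the class; for further cases it may hold less often.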